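On seeing the structures, the first question for a forecaster would be what departs from the bicyclic reactant. The step as drawn is `COC(=O)O[C@@H]1C[C@H:3]2[CH:7]=[CH:9][C@:6]1(C(=O)OC)[C:1](=O)[O:4]2>>COC(=O)O[C@@H]1C[CH:3]=[CH:7][CH:9]=[C:6]1C(=O)OC.O=[C:1]=[O:4]`. The step drawn here, read from left to right, is a retro-Diels-Alder loss of carbon dioxide from the bicyclic adduct of a 2-pyrone and an alkene. The six-membered carbon ring of the reactant is spanned by a two-atom bridge: C1 carries the carbonyl oxygen and is bonded to C6, and O4 links C1 to C3. C6 also bears an ester group and is bonded to the ring carbon that bears the carbonate group. Two bonds break, C6-C1 and C3-O4, and carbon dioxide leaves with C1 and O4. In the remaining ring, C6-C9 rises to a double bond, C7-C3 rises to a double bond and C9-C7 drops to a single bond. In the departing fragment, O4-C1 rises to a double bond.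

The forecaster reasoned that a stable linear triatomic would leave and that the ring would gain a diene conjugated with the ester group on C6. It concluded that so strong a driving force should give an early transition state. Both breaking bonds should then be only moderately stretched. The forecaster argued that C3-O4 should be the weaker bond and should stretch more easily. It reasoned that the carbonyl of the nascent carbon dioxide should stabilise partial negative charge on the departing oxygen. Conjugation of the growing p orbital on C6 with the ester group and the emerging diene should help C6-C1 to break, yet that bond was expected to lag at its quaternary centre. The forecaster pictured C3-O4 noticeably longer than C6-C1 at the transition state, with both clearly in the bond-breaking range. The forecaster reasoned that this loss of carbon dioxide would need moderate heating, and it assumed that the ester and carbonate groups would not greatly change that.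

The energies come next, under one convention: barriers are counted from the reactant at its lowest located minimum; unless something else is named they are given in electronic energy, in the gas phase, at ωB97M-V/def2-TZVP//B3LYP-D3(BJ)/def2-SVP. Between the two ends of the step, the calculation has a reaction energy of -9.4 kcal/mol in electronic energy between the separate, relaxed molecules of the two sides at ωB97M-V/def2-TZVP//B3LYP-D3(BJ)/def2-SVP in the gas phase. And how high is the climb to the saddle point? The barrier in electronic energy above the reactant at its lowest located minimum in the gas phase, always with the saddle point and the minima on both sides as optimised at B3LYP-D3(BJ)/def2-SVP, comes to 28.6 kcal/mol at B3LYP-D3(BJ)/def2-SVP, 35.9 kcal/mol at M06-2X/def2-TZVP, 35.5 kcal/mol at ωB97X-D/def2-SVP, 33.7 kcal/mol at ωB97X-D/def2-TZVP and 35.3 kcal/mol at ωB97M-V/def2-TZVP. The blind forecast of 29.0 kcal/mol for the barrier in electronic energy above the reactant at its lowest located minimum at ωB97M-V/def2-TZVP//B3LYP-D3(BJ)/def2-SVP in the gas phase lies 6.3 kcal/mol under the calculated value. Two continuum media bring in the surroundings. Going from the gas phase to a conductor-like polarizable continuum model of acetonitrile at B3LYP-D3(BJ)/def2-SVP, in electronic energy, lowers the barrier, counted from the reactant at its lowest located minimum, by 1.9 kcal/mol. Going from the gas phase to a conductor-like polarizable continuum model of toluene at B3LYP-D3(BJ)/def2-SVP, in electronic energy, moves the barrier, counted from the reactant at its lowest located minimum, by 1.0 kcal/mol, which counts as about the same.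

The geometry of the two breaking bonds comes next. The optimised reactant has C6-C1 measuring 1.54 Å at the reactant end of the path, and the saddle point has C6-C1 measuring 1.85 Å at the transition state. The forecast of 2.05 Å for C6-C1 is 0.20 Å longer than the calculated value. The carbon-oxygen bond starts with C3-O4 measuring 1.45 Å at the reactant end of the path and reaches the saddle point with C3-O4 measuring 2.11 Å at the transition state. The forecast of 2.15 Å for C3-O4 is 0.04 Å longer than the calculated value and counts as a hit.

How far have the bonds come at that point? One definition serves here: the charges are IAO charges and the bond orders are of Wiberg's kind, in the IAO basis, at B3LYP-D3(BJ)/def2-SVP. The breaking bonds show a C6-C1 bond order of 0.53 at the transition state and a C3-O4 bond order of 0.30. Within the ring, the optimised structure has a C6-C9 bond order of 1.23, a C7-C3 bond order of 1.38 and a C9-C7 bond order of 1.50, while the departing fragment has an O4-C1 bond order of 1.52. The path runs in one stage, and along the path C3-O4 changes before C6-C1. In terms of progress, C6-C1 has covered 41% of the way to its product bond order at the transition state, and C3-O4 has covered 66% of the way to its product bond order. The two breaking bonds have made 54% of their change in bond order on average. The blind forecast that the transition state would be early does not hold: the transition state is central.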